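`[CH2:5]=[NH+:1][CH2-:9].CC(=O)N(C)C[C:8]#[CH:3]`

Five atoms make up the ring in which the bonds change: N1, C5, C3, C8 and C9. N1 is the one nitrogen of that ring, and the other four ring atoms are carbons. Here is the scheme, atom by atom: `[CH2:5]=[NH+:1][CH2-:9].CC(=O)N(C)C[C:8]#[CH:3]>>CC(=O)N(C)C[C:8]1=[CH:3][CH2:5][NH:1][CH2:9]1`. As drawn, from left to right, this step is a 1,3-dipolar cycloaddition of an azomethine ylide to an alkyne.

The left partner is a chain of three atoms, C5, N1 and C9. C5 is double-bonded to N1, N1 carries the plus charge and a hydrogen, and C9 carries the minus charge. C5 and C9 are the two end carbons of that chain, each with two hydrogens. The right partner brings C3 and C8, the two carbons of a triple bond. C3 carries one hydrogen. C8 carries the side chain, a methylene group joined to an amide nitrogen that also holds a methyl group and an acetyl group, and that side chain looks the same on both sides of the arrow.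

Two new bonds form, C5-C3 and C9-C8, and they close the ring. C5-N1 drops to a single bond, and C3-C8 goes from triple to double as drawn. In the ring as drawn, N1 keeps C5 and C9 as neighbours, and C3 and C8 stay bonded to each other. The drawn product has no formal charges, and N1 keeps its hydrogen.

Now to the numbers. Unless the sentence names something else, read every energy as electronic energy at B3LYP-D3(BJ)/def2-SVP in the gas phase and every barrier as measured from the complex of the two partners. Charges are IAO charges and bond orders are Wiberg bond orders in the IAO basis. Along the path the bonds change in one stage.

Where does the transition state lie? 30% of the stretch of the path in which the bonds change lies before the transition state. The bonds to watch are C5-C3 and C9-C8. 30% of the way along the stretch of the path in which the bonds change, the electronic energy at B3LYP-D3(BJ)/def2-SVP in the gas phase lies 7.8 kcal/mol above the complex of the two partners; C5-C3 measures 2.56 Å (bond order 0.20), C9-C8 measures 2.51 Å (0.19).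

How high is the climb for the two partners? The calculation gives a 7.8 kcal/mol barrier at B3LYP-D3(BJ)/def2-SVP in the gas phase, in electronic energy, above the complex of the two partners. Beside it stands a 7.5 kcal/mol barrier at ωB97M-V/def2-TZVP//B3LYP-D3(BJ)/def2-SVP in the gas phase, in electronic energy, above the complex of the two partners.

How far have the two forming bonds come at the transition state? The two forming bonds have made 19% of their change in bond order at the transition state, on average: by that measure (under 40% early, over 60% late) it is early; where it lies on the way, in per cent of the stretch, is another measure.

Then read C5-C3 and C9-C8 once more. 75% of the way along the stretch of the path in which the bonds change, the electronic energy at B3LYP-D3(BJ)/def2-SVP in the gas phase lies 27.7 kcal/mol below the complex of the two partners; C5-C3 measures 1.98 Å (bond order 0.78), C9-C8 measures 1.88 Å (0.80). The path goes on beyond the point at 75% of that stretch: the energy there is still 46.5 kcal/mol above the minimum at the product end of the path. The whole step carries a -74.2 kcal/mol reaction energy at B3LYP-D3(BJ)/def2-SVP in the gas phase, in electronic energy, between the minima at the two ends of the path.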